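Which bonds have to be made and broken when these two molecules meet in `CO[C:8]1=[CH:6]C[CH:9]=[CH:5]1.N#C[C:4]#[CH:1]>>CO[C:8]1=[CH:5][C@H:9]2C[C@@H:6]1[C:4](C#N)=[CH:1]2`?

Two bonds have to be made, C6-C4 and C9-C1, and the drawing shows no bond that has to be broken outright: each remaining change is a change of bond order. As drawn, from left to right, this step is a Diels-Alder reaction with an alkyne as the dienophile.

Start with the molecule on the left. It is a five-membered carbon ring, a cyclopentadiene, and its two double bonds, C6-C8 and C5-C9, are joined by the single bond C8-C5. A methoxy group sits on C8. C6, C5 and C9 each carry one hydrogen, and an unlabelled methylene carbon links C6 to C9 and closes the ring. The four carbons C6, C8, C5 and C9 make up the diene, with C6 and C9 as its two ends.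

The molecule on the right is a short chain with one carbon-carbon triple bond, C4-C1. C4 bears a cyano group and C1 bears one hydrogen.

Now pair the ends. C6 bonds to C4 and C9 bonds to C1, so the carbon with the cyano group becomes the neighbour of C6, which is itself next to the methoxy carbon C8. C6-C8 drops to a single bond, C5-C9 drops to a single bond, C8-C5 rises to a double bond, and C4-C1 drops from a triple to a double bond.

What is new in the product is a bicyclic skeleton: the methylene carbon now bridges C6 and C9, two bridgehead carbons with one hydrogen each, and the methoxy group stands on the new double bond C8-C5.

Gas phase, electronic energies, barriers from the separated molecules; the geometries come from B3LYP-D3(BJ)/def2-SVP. 16.2 kcal/mol at M06-2X/def2-TZVP, 16.2 kcal/mol at ωB97M-V/def2-TZVP: this step's barrier moves by 0.0 kcal/mol between the two. Among the 78 steps of its class computed alike the median move is +0.1 kcal/mol; between -0.5 kcal/mol and +0.7 kcal/mol lie eight of ten: this step lies inside that span. Between M06-2X/def2-TZVP and ωB97M-V/def2-TZVP the class's median move is small, +0.1 kcal/mol: on a next step of this class computed alike it is the allowance that counts: 0.6 kcal/mol around the barrier at M06-2X/def2-TZVP with the median added, as in eight of ten or more of these steps. Held against this step: the sum, 16.3 kcal/mol, lies 0.1 kcal/mol from the barrier at ωB97M-V/def2-TZVP, 16.2 kcal/mol: inside the allowance.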